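I begin with the drawing: `C1CC1[N+:2](=[CH2:7])[O-:5].FC(F)(F)[C:3]1=[CH:1]CCC1>>FC(F)(F)[C@@:3]12CCC[C@@H:1]1[O:5][N:2](C1CC1)[CH2:7]2`. Groups come next. N2 carries a three-membered carbon ring. It is double-bonded to the methylene carbon C7 and single-bonded to O5. C7 has two hydrogens. O5 has N2 as its one neighbour. N2 bears a formal plus charge and O5 a formal minus charge. Now the other partner. C3 carries the trifluoromethyl group and has no hydrogen. Its double-bonded neighbour C1 carries one hydrogen. C3 and C1 both belong to a five-membered ring, and the other three ring atoms are plain methylene carbons.

The step drawn here, read from left to right, is a 1,3-dipolar cycloaddition of a nitrone to an alkene. The ring that holds the reacting double bond sits under the dipole's middle atom, and the group on that ring's reacting carbon points away from that atom.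

I read off the bonds. Two new bonds are drawn. C7-C3 forms. O5-C1 forms. C7-N2 drops to a single bond. C3-C1 drops to a single bond.

Now the product as drawn. C3 has four carbon neighbours: the trifluoromethyl carbon, C7, C1 and a ring carbon. C1 holds its hydrogen and O5. N2 and O5 carry no formal charge there. The atoms C7, C3, C1, O5 and N2 make a new five-membered ring, and it shares C3-C1 with the old ring. The drawing fixes the configuration at C3 and at C1.

Two matters are open for me: the height of the barrier and the place of the transition state. I settle the terms. What follows is electronic energy at B3LYP-D3(BJ)/def2-SVP in the gas phase, with each barrier counted from the complex of the two partners, wherever nothing else is named. The bond orders are of Wiberg's kind, in the IAO basis. The path has a single stage.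

I look at C7 and C3, then at O5 and C1. 1% of the way along the stretch of the path in which the bonds change, the electronic energy at B3LYP-D3(BJ)/def2-SVP in the gas phase lies 5.1 kcal/mol above the complex of the two partners; C7-C3 measures 2.75 Å (bond order 0.05), O5-C1 measures 2.53 Å (0.07).

How high is the transition state? The calculation puts the climb at a 15.5 kcal/mol barrier at B3LYP-D3(BJ)/def2-SVP in the gas phase, in electronic energy, above the complex of the two partners. Beside it stands a 19.2 kcal/mol barrier at ωB97M-V/def2-TZVP//B3LYP-D3(BJ)/def2-SVP in the gas phase, in electronic energy, above the complex of the two partners.

Where does the transition state lie? 52% of the stretch of the path in which the bonds change lies before the transition state. Early or late is judged here by the bond orders: on average the two forming bonds have come 41% of their way at the transition state (early under 40%, late over 60%), which makes it central; the place on the way, in per cent of the stretch, is a second measure.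

I return to C7-C3 and O5-C1. 74% of the way along the stretch of the path in which the bonds change, the electronic energy at B3LYP-D3(BJ)/def2-SVP in the gas phase lies 8.3 kcal/mol above the complex of the two partners; C7-C3 measures 1.86 Å (bond order 0.73), O5-C1 measures 1.85 Å (0.65).

At 74% of that stretch the path is not yet at its end: the energy there lies 31.3 kcal/mol above the minimum at the product end of the path. The calculation gives a -23.0 kcal/mol reaction energy at B3LYP-D3(BJ)/def2-SVP in the gas phase, in electronic energy, between the minima at the two ends of the path.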